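`CO/[CH:3]=[CH:4]/[CH:8]=[CH2:2].COC(=O)[C:9]#[C:5]C`

I start with the groups. C3 carries a methoxy group. C2 is a bare methylene end, joined to C8. C8 is joined to C4, and C4 to C3, so the four carbons form one chain of alternating double and single bonds. On the other molecule, C9 carries the ester group. C5 carries a methyl group. A triple bond joins C5 and C9. I can write the step down now: `CO/[CH:3]=[CH:4]/[CH:8]=[CH2:2].COC(=O)[C:9]#[C:5]C>>COC(=O)[C:9]1=[C:5](C)[CH2:2][CH:8]=[CH:4][C@H:3]1OC`.

I read the drawing bond by bond. C2-C5 forms. C3-C9 forms. C8-C4 gains double-bond character. C2-C8 drops to a single bond. C4-C3 drops to a single bond. C5-C9 drops from a triple bond to a double bond. The product holds a six-membered ring of C2, C5, C9, C3, C4 and C8.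

The step drawn here, read from left to right, is a Diels-Alder reaction with an alkyne as the dienophile. Turning an acyl group about its bond to the alkyne carbon can give more than one saddle point, and only one of them is given here, so its barrier is not shown to be the lowest; in a check of twelve reactions of ester and ketone alkynes (b3lyp-d3bj with def2-svp, three starts each, one group turned) two or three were found, the next about as high as the lowest on ten.

What should the climb cost? The forecaster reasoned from the structures alone. It reasoned, mistakenly, that the methoxy group should make C3 the most nucleophilic end of the diene; that end is really the far carbon, C2. It reasoned, also mistakenly, that the ester group should make C9 the most electrophilic end of the alkyne; that end is really C5. On those premises, pairing C3 with C9 should lower the barrier somewhat. The methyl group on C5 should raise it a little. The forecaster argued that bending the linear triple bond toward the ring should cost energy as well. On the energy of the whole step, the forecaster reasoned that trading two pi bonds for two new sigma bonds should pay off well. It expected the lost conjugation of the diene to take some of that gain back.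

Those are expectations. Now I need an energy. What follows is electronic energy at ωB97M-V/def2-TZVP on geometries from B3LYP-D3(BJ)/def2-SVP in the gas phase, with each barrier counted from the separated molecules, wherever nothing else is named.

This step has a barrier that comes to 18.9 kcal/mol in electronic energy above the separated molecules at ωB97M-V/def2-TZVP//B3LYP-D3(BJ)/def2-SVP in the gas phase. The blind forecast of 22.0 kcal/mol for the barrier in electronic energy above the separated molecules at ωB97M-V/def2-TZVP//B3LYP-D3(BJ)/def2-SVP in the gas phase came out 3.1 kcal/mol too high.

That is one reading of one saddle point. I go through the others in order, one kind of energy at a time, and I keep the separated molecules as my zero for now.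

I bring in zero-point energy. That leaves me with a barrier that comes to 20.5 kcal/mol in electronic energy with zero-point energy above the separated molecules at ωB97M-V/def2-TZVP//B3LYP-D3(BJ)/def2-SVP in the gas phase.

Enthalpy is my next stop. I note a barrier that comes to 19.6 kcal/mol in enthalpy above the separated molecules at ωB97M-V/def2-TZVP//B3LYP-D3(BJ)/def2-SVP in the gas phase.

Free energy is where I go now. The free energy of activation is the difference in free energy between the saddle point and the chosen starting point, the quantity that enters the rate of a step. The harmonic treatment gives a barrier that comes to 34.7 kcal/mol in free energy (harmonic, 1 atm) above the separated molecules at ωB97M-V/def2-TZVP//B3LYP-D3(BJ)/def2-SVP in the gas phase. Moving to the molar standard state, I write a barrier that comes to 32.8 kcal/mol in free energy (harmonic, 1 M) above the separated molecules at ωB97M-V/def2-TZVP//B3LYP-D3(BJ)/def2-SVP in the gas phase.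

Now the low modes. Treated after Grimme, they give a barrier that comes to 34.9 kcal/mol in free energy (low modes after Grimme, 1 atm) above the separated molecules at ωB97M-V/def2-TZVP//B3LYP-D3(BJ)/def2-SVP in the gas phase. With the molar standard state again, the same treatment gives a barrier that comes to 33.0 kcal/mol in free energy (low modes after Grimme, 1 M) above the separated molecules at ωB97M-V/def2-TZVP//B3LYP-D3(BJ)/def2-SVP in the gas phase.

Next question: where does the count begin? So far I have counted from molecules far apart. The reactant end of the path is a minimum of its own, the complex of the two partners. Back in electronic energy, on that zero, the step shows a barrier that comes to 22.8 kcal/mol in electronic energy above the complex of the two partners at ωB97M-V/def2-TZVP//B3LYP-D3(BJ)/def2-SVP in the gas phase. With harmonic free energy on the same zero, I get a barrier that comes to 26.7 kcal/mol in free energy (harmonic, 1 atm) above the complex of the two partners at ωB97M-V/def2-TZVP//B3LYP-D3(BJ)/def2-SVP in the gas phase.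

Where does the step lead? I settle that last.

The step has a -59.9 kcal/mol reaction energy in electronic energy between the separate, relaxed molecules of the two sides at ωB97M-V/def2-TZVP//B3LYP-D3(BJ)/def2-SVP in the gas phase. The blind forecast of -42.0 kcal/mol for the reaction energy in electronic energy between the separate, relaxed molecules of the two sides at ωB97M-V/def2-TZVP//B3LYP-D3(BJ)/def2-SVP in the gas phase came out 17.9 kcal/mol too high.

The path has a -55.9 kcal/mol reaction energy in electronic energy between the minima at the two ends of the path at ωB97M-V/def2-TZVP//B3LYP-D3(BJ)/def2-SVP in the gas phase.

The same path has a -53.7 kcal/mol reaction energy in electronic energy between the minima at the two ends of the path at B3LYP-D3(BJ)/def2-SVP in the gas phase.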